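`CO[C:9]1=[CH:2][CH:5]=[CH:6][C@@H:7]1[SiH3:3]>>CO[C@@:9]1([SiH3:3])[CH:2]=[CH:5][CH:6]=[CH:7]1`

`F[C:9]1=[CH:2][CH:5]=[CH:6][C@H:7]1[SiH3:3]>>F[C@:9]1([SiH3:3])[CH:2]=[CH:5][CH:6]=[CH:7]1`

The two reactions drawn here belong to one class: read from left to right, each is a [1,5]-sigmatropic shift of a silyl group around a cyclopentadiene ring.

One group separates the two structures: the methoxy member carries a methoxy group on C9, and the fluoro member carries a fluoro group on that same atom. Each reactant is a cyclopentadiene, a five-membered carbon ring of C9, C2, C5, C6 and C7, drawn with double bonds at C9-C2 and C5-C6. The silyl group stands on the saturated ring carbon C7, which also bears one hydrogen. In both reactions, Si3-C9 forms and Si3-C7 breaks. The varied group therefore sits on the atom that gains a bond, and C7, the ring neighbour of that atom, is the one that loses a bond. Around the ring, C9-C2 drops to a single bond, C5-C6 drops to a single bond, C2-C5 rises to a double bond and C7-C6 rises to a double bond. Each product is a cyclopentadiene whose saturated ring carbon, C9, bears both the silyl group and the varied group.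

One set of geometries, from B3LYP-D3(BJ)/def2-SVP, serves both levels; gaps of 1.0 kcal/mol or less are left uncalled; both members' barriers are counted from the reactant at its lowest located minimum; the kind of energy and the medium stay the same throughout: electronic energy, in the gas phase.

At B3LYP-D3(BJ)/def2-SVP the calculation gives 20.9 kcal/mol for the methoxy member and 19.8 kcal/mol for the fluoro member; the gap is 1.1 kcal/mol, and the lower barrier is the fluoro member's.

For the methoxy member the barrier at ωB97M-V/def2-TZVP is 19.3 kcal/mol, for the fluoro member it is 18.2 kcal/mol, a gap of 1.1 kcal/mol with the fluoro member as the lower.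

Set against B3LYP-D3(BJ)/def2-SVP, ωB97M-V/def2-TZVP moves the methoxy member's barrier by -1.6 kcal/mol and the fluoro member's by -1.6 kcal/mol: taken as the fluoro member's barrier less the methoxy member's, the gap is -1.1 kcal/mol before the change and after, no move to the tenth.

Across 132 counted pairs of 107 reactions in this class, 1.8 kcal/mol is the median size of a barrier's move and 0.6 kcal/mol that of a gap's; eight of ten gaps move by 1.0 kcal/mol or less; counted over the 98 pairs whose gap is called at B3LYP-D3(BJ)/def2-SVP: the same order at ωB97M-V/def2-TZVP in 96, the other order in none, too close to call in 2; this pair is among those counted.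

If a further pair of this class is in question, the estimate of the gap at ωB97M-V/def2-TZVP is the gap at B3LYP-D3(BJ)/def2-SVP, to within 1.0 kcal/mol in eight cases of ten; against a gap's 0.6 kcal/mol, a barrier's own median move is 1.8 kcal/mol: twice as much or more; these numbers are on the change of level alone, not on how true either level is.

Worked on this pair: a move of 0.0 kcal/mol, within the 1.0 kcal/mol that eight of ten keep; the fluoro member has the lower barrier at B3LYP-D3(BJ)/def2-SVP and at ωB97M-V/def2-TZVP alike: the order holds.

How often such an estimate holds was counted on some computed cases of the class; for further cases it may hold less often.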